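`C[O:6][CH2:3][CH:9](C)[N:8](C)C`

The bonds to be made and broken, C3-N8, C9-O6, C3-O6 and C9-N8, all stand in one drawing: `C[O:6][CH2:3][CH:9](C)[N:8](C)C>>C[O:6][CH:9](C)[CH2:3][N:8](C)C`. The steps classed with this one are steps that start from one molecule, taken from two public data sets and computed anew; they share one pattern of bonds with it: a carbon-nitrogen bond forms, a carbon-oxygen bond forms, a carbon-nitrogen bond breaks and a carbon-oxygen bond breaks. Membership goes by the changing bonds and by which of them share an atom, not by what else the molecule bears; the largest member has 10 non-hydrogen atoms. What are you looking at on the left? It is one neutral open-chain molecule, with an ether and a tertiary amine in the same chain. Where does the oxygen sit? O6 carries a methyl group and is bonded to C3, a methylene carbon. C3 is bonded to C9, and C9 bears a methyl group, one hydrogen and N8. And the nitrogen? N8 carries two methyl groups besides C9, and it has no hydrogen. What has to happen? You have to let O6 and N8 change places. At the methylene carbon, C3-O6 breaks and C3-N8 forms. At the methine carbon, C9-N8 breaks and C9-O6 forms. Each of the four atoms C3, C9, O6 and N8 loses one bond and gets one new bond. At the saddle point these reacting atoms form a ring of four atoms. The product is an isomer of the reactant, in which C3 now bears the dimethylamino group and C9 the methoxy group. Both barriers are electronic energies in the gas phase, counted from the minimum at the reactant end of the path, on geometries from B3LYP-D3(BJ)/def2-SVP. Between B3LYP-D3(BJ)/def2-SVP and ωB97M-V/def2-TZVP this step's barrier moves by -1.7 kcal/mol: from 78.2 kcal/mol to 76.5 kcal/mol. Eight of ten of the 107 steps of its class computed alike show a move between -1.9 kcal/mol and +6.9 kcal/mol, with a median of +1.4 kcal/mol: this step lies inside that span. Here the allowance outweighs the class's median move, +1.4 kcal/mol; take the barrier at B3LYP-D3(BJ)/def2-SVP of a next step computed alike and add the median of its class; the barrier at ωB97M-V/def2-TZVP should lie within 5.5 kcal/mol of that: eight of ten or more of the counted steps lay inside. With nothing added this step's barriers at B3LYP-D3(BJ)/def2-SVP and at ωB97M-V/def2-TZVP lie 1.7 kcal/mol apart; adding the median gives 79.6 kcal/mol and leaves 3.1 kcal/mol: within the allowance; here the barrier at B3LYP-D3(BJ)/def2-SVP taken as it is lies nearer than the sum. This step is itself among the 107 steps counted.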